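`CO[C:1]1=[CH:8][C@H:5](c2ccncc2)[C:9]1=O`

Note to self: read the drawing. As drawn, a methoxy group sits on C1, a pyridine ring on C5 and a carbonyl oxygen on C9: `CO[C:1]1=[CH:8][C@H:5](c2ccncc2)[C:9]1=O>>CO[C:1](/[CH:8]=[CH:5]/c1ccncc1)=[C:9]=O`. As drawn, from left to right, this step is an electrocyclic ring opening of a cyclobutenone to a vinylketene. The four-membered ring runs C1, C8, C5, C9, with C1 double-bonded to C8. C8 and C5 each carry one hydrogen, and C5 is a stereocentre; the pyridine ring is joined to it through the carbon para to the ring nitrogen. C9-C5 breaks, and that is the one bond lost. C9-C1 rises to a double bond, C8-C5 rises to a double bond, and C1-C8 drops to a single bond. What is new in the product is the open chain: C9 now has two neighbours, C1 and its oxygen, each by a double bond, and C5, no longer a stereocentre, bears its pyridine ring trans to C1 across the C8-C5 double bond. Both barriers are electronic energies in the gas phase, counted from the minimum at the reactant end of the path, on geometries from B3LYP-D3(BJ)/def2-SVP. -1.8 kcal/mol: by so much this step's barrier moves from B3LYP-D3(BJ)/def2-SVP, 23.6 kcal/mol, to B3LYP-D3(BJ)/def2-TZVP, 21.8 kcal/mol. In its class, 96 steps computed alike, the same change comes to -1.4 kcal/mol in the median and to between -1.9 kcal/mol and -1.1 kcal/mol in eight of ten: this step lies inside that span. What carries over to a next step computed alike is the barrier at B3LYP-D3(BJ)/def2-SVP plus the class's median, with an allowance of 0.5 kcal/mol, as an estimate of the barrier at B3LYP-D3(BJ)/def2-TZVP: eight of ten or more of the counted steps lay inside. With nothing added this step's barriers at B3LYP-D3(BJ)/def2-SVP and at B3LYP-D3(BJ)/def2-TZVP lie 1.8 kcal/mol apart; the class's median added gives a sum of 22.2 kcal/mol, 0.4 kcal/mol away: within the allowance. This step belongs to the 96 steps counted.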